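The drawn reaction is `C(N(C)C)[C@H:7]1[C@@H](C1)c1cnc2ccccn21.c1c2C([N:6]([O:4])C(c2ccc1)=O)=O>>C1[C@H]([C:7]1CN(C)C)c1cnc2ccccn21.[OH:4][N:6]1C(=O)c2ccccc2C1=O`. The substrate carries a three-membered carbon ring. C7 in that ring bears H7 and a dimethylaminomethyl group, and another ring carbon bears the fused imidazopyridine ring system. The phthalimide oxyl has its radical oxygen O4 on the imide nitrogen N6. On the right of the arrow, the former H7 sits on O4 and C7 is a ring carbon radical: C7-H7 breaks and H7-O4 forms.

The drawing shows a hydrogen atom transfer to the phthalimide N-oxyl radical.

How high should the barrier be, judged from the structures alone? The forecaster was shown the structures, the bonds that change, the method and the questions, but no number. The forecaster reasoned that a cyclopropane carbon-hydrogen bond would be strong and its ring radical bent. It reasoned that the radical at C7 would have no direct conjugation with the imidazopyridine group. The new oxygen-hydrogen bond in the hydroxy imide should be comparatively weak, and the forecaster concluded that the step should be clearly uphill. Polar help from the amine and the heteroarene might lower the barrier to some degree; the forecaster judged that this help should leave the uphill penalty in place.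

Where should H7 stand at the transition state? The forecaster reasoned that an uphill step should have a late transition state. It expected C7-H7 to be substantially stretched and H7-O4 to be short.

What, then, is the energy of the step? The measure is gas-phase free energy (298 K, 1 atm, low modes treated after Grimme), from the complex of the two partners. Geometries and energies were obtained with a neural network potential named OrbMol v2. The potential approximates ωB97M-V with def2-TZVPD. A small network taught on like steps at the potential's target DFT level corrected each electronic energy. The calculation gives the step a reaction energy that comes to 22.7 kcal/mol, from start to end of the path, where the products remain together as one complex. The step faces a 25.6 kcal/mol barrier. The blind guess of 22.5 kcal/mol for the barrier was 3.1 kcal/mol too low. The barrier counts from one conformer and arrangement of the partners, and a lower one is not ruled out.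

And the nitrogen-oxygen bond of the oxyl partner? N6-O4 shows an N6-O4 length of 1.25 Å in the path's first minimum, an N6-O4 distance of 1.33 Å at the saddle and an N6-O4 distance of 1.36 Å at the product end of the path.

How far has the hydrogen moved from C7? The optimised structures have a C7-H7 distance of 1.08 Å at the path's reactant end and a C7-H7 distance of 1.38 Å in the transition structure. The forecast of 1.35 Å for C7-H7 turned out 0.03 Å too short.

And how close has it come to O4? The two structures in question have an H7-O4 separation of 0.98 Å at the path's end and an H7-O4 distance of 1.14 Å at the saddle point. The guess of 1.17 Å for H7-O4 proved 0.03 Å too long. The correction enters the electronic energy only, and the thermal terms are the potential's own.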